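Question: what changes in each of the two reactions below as drawn, and how high is the barrier of each in five kinds of energy, from electronic energy to free energy?

The first reaction is `c1n[cH:12][cH:4][nH]1>>C1=[N+]=[C-:12][CH2:4]N1` and the second reaction is `C=[CH:3][N:7](C)[NH:8]N>>C=[C-:3]/[N+:7](C)=[N:8]\N.[H][H]`.

The answer starts with the first reaction. What goes in is one molecule, imidazole, `[cH:12]1[cH:4][nH]cn1`: a ring of five atoms, three carbons and two nitrogens, free of formal charges. One nitrogen bears a hydrogen and the other is bare. C4 is the carbon next to the nitrogen with the hydrogen, and C12 is the carbon next to the bare nitrogen. C4 and C12 are joined to each other, and each carries one hydrogen in the reactant. The hydrogen on C12 is H12. The change is a shift of H12 from one carbon to its neighbour. C12-H12 breaks. C4-H12 forms. C4-C12 drops to a single bond. One bond forms and one bond breaks, and every atom stays in the one molecule. At the transition state the reacting atoms C12, H12 and C4 form a ring of three atoms. What is there at the end, in `C1=[N+]=[C-:12][CH2:4]N1`? C4 now bears two hydrogens and has four single bonds. C12 is left bare of hydrogen and carries a formal negative charge. The nitrogen beside C12 carries a formal positive charge and is drawn with a double bond to each of its two carbon neighbours. The five-membered ring is kept, and the other nitrogen keeps its hydrogen. How high is the barrier of this hydrogen shift?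

The level is ωB97M-V/def2-TZVP on geometries from B3LYP-D3(BJ)/def2-SVP in the gas phase throughout; each barrier is counted from the minimum at the reactant end of the path. Temperature 298.15 K; zero-point and thermal terms from the frequencies at B3LYP-D3(BJ)/def2-SVP. The first reaction's barrier in kcal/mol: electronic energy 78.4; with zero-point energy 74.7; enthalpy 74.7; free energy (harmonic, 1 atm) 74.6; free energy (low modes after Grimme, 1 M) 74.6.

Now the second reaction. What goes in is again one molecule, `C=[CH:3][N:7](C)[NH:8]N`, an open chain free of formal charges. Its backbone holds three nitrogens in a row. N7 bears a methyl group, a vinyl group and N8. N8 bears H8 and the terminal amino group. C3 is the vinyl carbon bonded to N7; it carries H3 and is doubly bonded to the methylene end. Two hydrogens leave, one from carbon and one from nitrogen. C3-H3 breaks. N8-H8 breaks. H8-H3 forms, which gives dihydrogen, `[H][H]`. N7-N8 rises to a double bond. One bond forms and two bonds break. What is there in the other product, `C=[C-:3]/[N+:7](C)=[N:8]\N`? C3 is bare of hydrogen and carries a formal negative charge. N7 carries a formal positive charge and is doubly bonded to N8. The methyl group, the methylene end and the amino group are all still in place. How high is the barrier of this departure of dihydrogen?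

From electronic energy to free energy, the second reaction's barrier in kcal/mol reads 77.7, 71.7 (zero-point energy added), 71.7 (enthalpy), 71.9 (free energy, harmonic, 1 atm), 71.8 (free energy, low modes after Grimme, 1 M).

Read off the drawings, the two reactions are alike in several points. Each starts from one neutral molecule built of carbon, nitrogen and hydrogen alone. In each a carbon bonded to nitrogen gives up its hydrogen and ends with a formal negative charge, and the nitrogen next to it ends with a formal positive charge. In each that nitrogen has a new double bond at the end. They differ in much else. The first reaction's molecule is a ring with two nitrogens, and the second reaction's is an open chain with three. In the first reaction the hydrogen stays in the molecule, on the neighbouring carbon; in the second reaction it departs with a second hydrogen taken from nitrogen. The first reaction has one breaking bond, the second reaction two.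

Set side by side, the second reaction's one reactant molecule ends as two molecules, the first reaction's stays one; in both a hydrogen is among the atoms whose bonds form or break. What does zero-point energy do to each barrier? In the calculation, zero-point energy shifts the second reaction's barrier by -6.0 kcal/mol and the first reaction's by -3.7 kcal/mol; 2.3 kcal/mol lies between the two steps, and the lower one is the second reaction's. What comes with the step beyond the enthalpy? Going from enthalpy to free energy (harmonic, 1 atm) moves the first reaction's barrier by -0.1 kcal/mol and the second's by +0.2 kcal/mol: about the same step in both. Where does each zero-point step stand among other computed reactions of its kind? The first reaction's zero-point step, -3.7 kcal/mol, lies between the first and the last tenth of the 5,363 computed reactions in which one molecule stays one: median -2.2 kcal/mol, first and last tenth -3.9 kcal/mol and -0.9 kcal/mol. Among the 1,588 computed reactions in which one molecule ends as more the zero-point step has a median of -4.2 kcal/mol and its first and last tenth at -6.1 kcal/mol and -2.3 kcal/mol: the second reaction's, -6.0 kcal/mol, lies between these two tenths. What does the change of standard state bring?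

From 1 atm to 1 M neither free-energy barrier moves: in each reaction one species becomes one saddle point.

How do the two barriers stand to each other at the two ends of the series? By the computed values, in electronic energy the two barriers lie within 1.0 kcal/mol of each other; in free energy (low modes after Grimme, 1 M) the first reaction's is the higher by 2.8 kcal/mol. And how do pairs of this kind behave? As in 73 of 100 pairs of this kind, the reaction whose molecule ends as more has the lower zero-point step.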